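Take the reaction as drawn, and look at what sits on the reacting atoms: `C/[N:6]=[C:4](\c1ccc(Cl)cc1)[O:3][C:5](C)=O>>C[N:6]([C:4](c1ccc(Cl)cc1)=[O:3])[C:5](C)=O`. As drawn, from left to right, this step is a Mumm rearrangement.

What do you have on the left? Start at N6: it carries a methyl group and a double bond to C4. C4 bears a para-chlorophenyl ring, and its third bond is a single bond to O3. O3 is a bridge, joined on its other side to C5. And what is C5? It is the carbonyl carbon of an acetyl group, with a methyl group of its own and a doubly bonded oxygen. That oxygen carries no label, and none of its bonds changes. So the reacting atoms form a chain, N6, C4, O3, C5, with a carbonyl group at one end and a methyl-bearing nitrogen at the other.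

Which bonds must change to reach the right-hand side? Look at C5: it changes partners. N6-C5 forms, and O3-C5 breaks, so the acetyl group passes from oxygen to nitrogen. The bonds at C4 change in the same step: C4-O3 rises to a double bond, and C4-N6 drops to a single bond.

What is new in the product? N6 now bears three carbon groups: its methyl group, the acetyl group through C5, and the para-chlorobenzoyl group through C4, whose carbonyl oxygen is O3.

Does anything else take part? The para-chlorophenyl ring and its chlorine stand unchanged on both sides, and so do the two methyl groups. Count the atoms and you find the same set left and right: nothing enters, nothing leaves, and no hydrogen moves, so the two structures are isomers.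

Gas phase, electronic energies, barriers from the reactant at its lowest located minimum; the geometries come from B3LYP-D3(BJ)/def2-SVP. This step's barrier reads 17.2 kcal/mol at B3LYP-D3(BJ)/def2-SVP and 19.8 kcal/mol at ωB97M-V/def2-TZVP, a move by +2.6 kcal/mol. That move has a median of +1.9 kcal/mol in its class (96 steps computed alike) and runs from +0.8 kcal/mol to +2.7 kcal/mol in eight of ten: this step lies inside that span. In eight of ten or more of these steps the class's median, added to the barrier at B3LYP-D3(BJ)/def2-SVP, gave the barrier at ωB97M-V/def2-TZVP to within 1.1 kcal/mol: on a next step of the class computed alike allow for that much. On this step itself 17.2 kcal/mol with the median added gives 19.1 kcal/mol, 0.7 kcal/mol from the 19.8 kcal/mol at ωB97M-V/def2-TZVP: within that allowance; with nothing added the two barriers lie 2.6 kcal/mol apart; this step is one of the 96 steps counted.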